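`C[C:7](C)=[CH2:4].N[CH:3]=[O:2]`

Question: what does replacing the hydrogen on C3 of the amide by a methyl group do to the barrier of its four-membered ring closure with the alkene, and what do the two transition states show?

Read the structures as drawn. The alkene is `[CH2:4]=[C:7](C)C` in both members; C7 carries two methyl groups and C4 is a methylene end. The carbonyl partner is `N[CH:3]=[O:2]` in the hydrogen member and `C[C:3](N)=[O:2]` in the methyl member. In each, C3 carries the amino group and is doubly bonded to O2. Written out, the hydrogen member is `C[C:7](C)=[CH2:4].N[CH:3]=[O:2]>>C[C:7]1(C)[O:2][CH:3](N)[CH2:4]1`. Two bonds form, C4-C3 and C7-O2, and the four reacting atoms make up the oxetane ring of the product. The varied group sits directly on C3, an atom that gains a bond.

From the structures alone the forecaster reasoned that a methyl group on C3 would feed electron density to the carbonyl carbon and stabilise the flat amide. The forecaster argued that the carbonyl carbon should then be a weaker electrophile. It also thought that the extra group would leave less room around a four-membered ring whose opposite carbon carries two methyl groups. Both effects were expected to be small, since the forecaster judged that the amino group would dominate the carbonyl electronics in either member. The hydrogen member should therefore have the lower barrier.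

For the energies, what follows is electronic energy at B3LYP-D3/TZVP in the gas phase wherever nothing else is named, with each barrier counted from the separate reactants, each as the data set optimised it on its own. The energies are the RGD1 data set's own, at B3LYP-D3/TZVP; the set assigned each saddle point to its reaction with a trained classifier and reports no path followed from any of them at a DFT level; bond orders and charges are ours, at B3LYP-D3(BJ)/def2-SVP on the data set's geometries. The calculation gives the effect of the change directly: the barrier in electronic energy at B3LYP-D3/TZVP in the gas phase (above the separate reactants, each as the data set optimised it on its own) of the methyl member lies 2.9 kcal/mol above that of the hydrogen member. On the two barriers side by side: the blind forecast that the hydrogen member would have the lower barrier holds: the barrier in electronic energy at B3LYP-D3/TZVP in the gas phase (above the separate reactants, each as the data set optimised it on its own) for the hydrogen member, 53.9 kcal/mol, is lower than that for the methyl member, 56.8 kcal/mol. On the size of the gap: the blind forecast of 3.0 kcal/mol for the gap by which the hydrogen member would lie below the other, both barriers taken in electronic energy at B3LYP-D3/TZVP in the gas phase (above the separate reactants, each as the data set optimised it on its own), came out 0.1 kcal/mol too large, which counts as a hit.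

Now the two transition states; the bond orders are of Wiberg's kind, in the IAO basis and the charges are IAO charges, at B3LYP-D3(BJ)/def2-SVP on the data set's geometries. The methyl group stands on C3. The bond to ask about next is the carbon-carbon bond at that atom: the share of its change in bond order that C3-C4 has made at the transition state of the methyl member, 44%, is smaller than the share of its change in bond order that C4-C3 has made at the transition state of the hydrogen member, 50%. For the carbon-oxygen bond on the other side of the ring, the share of its change in bond order that C7-O2 has made at the transition state of the hydrogen member, 37%, and the share of its change in bond order that O2-C7 has made at the transition state of the methyl member, 35%, are about the same. On position, the transition state of the hydrogen member is central, and the transition state of the methyl member is early.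

The charges come next, beginning at the substituted atom: the charge on C3 at the transition state of the hydrogen member, 0.31 e, is more negative than that at the transition state of the methyl member, 0.46 e. At its bonding partner, the charge on C4 at the transition state of the methyl member, -0.48 e, is more negative than that at the transition state of the hydrogen member, -0.44 e. At the carbon bearing two methyl groups, the charge on C7 at the transition state of the hydrogen member, 0.26 e, and that at the transition state of the methyl member, 0.27 e, are about the same. The oxygen carries -0.61 e on O2 at the transition state of the hydrogen member and -0.63 e on O2 at the transition state of the methyl member.

Finally the product side, where the calculation finds that the reaction energy in electronic energy at B3LYP-D3/TZVP in the gas phase (between the molecules of the two sides, each as the data set optimised it on its own) for the methyl member, 10.3 kcal/mol, is higher than that for the hydrogen member, 8.9 kcal/mol.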